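`COCc1cccc([C:9]#[N+:6][S-:1])c1.[CH:7]#[CH:8]>>COCc1cccc(-[c:9]2[n:6][s:1][cH:8][cH:7]2)c1`

`O=Cc1cccc([C:9]#[N+:6][S-:1])c1.[CH:7]#[CH:8]>>O=Cc1cccc(-[c:9]2[n:6][s:1][cH:8][cH:7]2)c1`

Taken from left to right as drawn, the one reaction is a 1,3-dipolar cycloaddition of a nitrile sulfide to an alkyne and so is the other.

One change separates the two structures: where the methoxymethyl member has a methoxymethyl group on its benzene ring, the formyl member has a formyl group. Left-hand side, in each reaction: two separate molecules, an aryl nitrile sulfide and the alkyne. In the nitrile sulfide, C9 bears the benzene ring and is triple-bonded to N6, which carries a formal plus charge and is bonded to S1, which carries a formal minus charge. The alkyne is C7 triple-bonded to C8, each with one hydrogen. Right-hand side, in each reaction: one neutral molecule, a five-membered ring containing nitrogen and sulfur, attached to the benzene ring. Two bonds form, the same two in both members: C9-C7 and S1-C8. The ring they close runs C9, N6, S1, C8, C7. The triple bonds C9-N6 and C7-C8 have no counterpart on the right-hand side, where both are ring bonds, and the formal charges on N6 and S1 are gone. Nothing breaks outright as drawn. The changed group stands on no atom whose bonds change and next to none: on both sides it is meta to the ring carbon bearing C9.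

Reaction energies are ranked with their signs, the more negative being the lower, and not ranked at 1.0 kcal/mol or less apart; neither the level nor the medium changes: each number is a reaction energy at B3LYP-D3(BJ)/def2-SVP in the gas phase; the four numbers rest on the structures optimised at B3LYP-D3(BJ)/def2-SVP, on which the harmonic frequencies are computed at the same level; either member's reaction energy is a difference between the separate, relaxed molecules of the two sides: right-hand side less left-hand side; free energy is meant at 298.15 K, with each molecule as an ideal gas at 1 atm; where two molecules become one, the free motion of two is traded for vibration in one, and the entropy so lost puts the reaction energy in free energy above the electronic one.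

The reaction energies in electronic energy are -82.6 kcal/mol (the methoxymethyl member) and -84.3 kcal/mol (the formyl member): a difference of 1.7 kcal/mol, and the formyl member lies lower.

In free energy, -66.7 kcal/mol is computed as the reaction energy of the methoxymethyl member, -68.1 kcal/mol as that of the formyl member, so that the formyl member lies 1.4 kcal/mol lower.

On paper, the formyl member's reaction forwards and the methoxymethyl member's backwards add up to an exchange, whose energy is the formyl member's reaction energy less the methoxymethyl member's.

Between electronic energy and free energy the shifts in reaction energy are +15.9 kcal/mol for the methoxymethyl member, +16.2 kcal/mol for the formyl member; with its sign, the difference is -1.7 kcal/mol before and -1.4 kcal/mol after the change, 0.3 kcal/mol apart.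

Within the class (363 counted pairs from 281 reactions), by size, reaction energies shift by 16.9 kcal/mol in the median and differences change by 0.3 kcal/mol; eight in ten differences change by no more than 0.8 kcal/mol; ranking is possible in electronic energy for 186 pairs: in free energy the ranking comes out the same in 170, opposite in none, too close to call in 16; that count includes this pair.

On a further pair from this class, the difference in electronic energy serves as the estimate in free energy, to within 0.8 kcal/mol eight times out of ten; of the 186 ranked pairs the ranking survives in 170; single reaction energies are shifted at least twice as much, 16.9 kcal/mol against 0.3 kcal/mol in the median; what is measured is the change of the kind of energy, not the error of the harmonic treatment.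

This pair's own difference changes by 0.3 kcal/mol between the two settings, within the rule's 0.8 kcal/mol; the ranking is the same both times: the formyl member lies lower in electronic energy and in free energy.

How often such an estimate holds was counted on some computed cases of the class; for further cases it may hold less often.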